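`F[C:2]F.C[C:8](C)=[CH:6]c1ccoc1>>C[C:8]1(C)[C:2](F)(F)[C@H:6]1c1ccoc1`

`F[C:2]F.C[C:8](C)=[CH:6]CC#N>>C[C:8]1(C)[C:2](F)(F)[C@H:6]1CC#N`

As drawn, from left to right, either reaction is an addition of a singlet carbene to an alkene (cyclopropanation).

One group separates the two structures: the substituent on C6 is 3-furyl in the 3-furyl member and cyanomethyl in the cyanomethyl member. The 3-furyl group is a furan ring of five atoms, one of them oxygen, joined through a ring carbon that has no bond to that oxygen. The cyanomethyl group is a methylene unit carrying a cyano group. Either group stands directly on C6, an atom that gains a bond to C2, and none of the group's own bonds changes in the drawing. The carbene partner is difluorocarbene, whose C2 bears two fluorine atoms and no other substituent. The alkene partner has the double bond C8-C6: C8 carries two methyl groups, C6 one hydrogen and the varied group. In both members two bonds form, C2-C8 and C2-C6, and no bond breaks as drawn, while C8-C6 drops to a single bond. Each product is a cyclopropane. In it, C2 keeps its two fluorine atoms, C8 its two methyl groups, and C6 its hydrogen and the varied group, and C6 is drawn as a stereocentre.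

Two barriers that lie 1.0 kcal/mol or less apart count as too close to call; the zero of both barriers is the separated molecules; the kind of energy and the medium stay the same throughout: electronic energy, in the gas phase; the geometries come from B3LYP-D3(BJ)/def2-SVP for both levels. For the 3-furyl member the barrier at M06-2X/def2-TZVP is 4.3 kcal/mol, for the cyanomethyl member it is 2.8 kcal/mol: the cyanomethyl member has the lower one, by 1.5 kcal/mol. At ωB97M-V/def2-TZVP the barrier is 6.6 kcal/mol for the 3-furyl member and 5.1 kcal/mol for the cyanomethyl member, a gap of 1.5 kcal/mol with the cyanomethyl member as the lower. The change from M06-2X/def2-TZVP to ωB97M-V/def2-TZVP moves the 3-furyl member's barrier by +2.3 kcal/mol and the cyanomethyl member's by +2.3 kcal/mol: taken as the cyanomethyl member's barrier less the 3-furyl member's, the gap is -1.5 kcal/mol before the change and after, no move to the tenth. Over 104 counted pairs, made of 75 reactions of this class, 2.3 kcal/mol is the median size of a barrier's move and 0.1 kcal/mol that of a gap's; eight of ten gaps move by 0.2 kcal/mol or less; among the 74 pairs with a called gap at M06-2X/def2-TZVP the order is the same at ωB97M-V/def2-TZVP for 69, the other way round for none and too close to call for 5; this pair is one of those counted. When a further pair of the class is taken up, the gap at ωB97M-V/def2-TZVP is estimated as the gap at M06-2X/def2-TZVP, plus or minus 0.2 kcal/mol in eight cases of ten; the barriers themselves move at least twice as far: 2.3 kcal/mol in the median against 0.1 kcal/mol; these numbers leave aside how near either level comes to the truth. Worked on this pair: a move of 0.0 kcal/mol, within the 0.2 kcal/mol that eight of ten keep; the order of the two holds, with the cyanomethyl member the lower at M06-2X/def2-TZVP as at ωB97M-V/def2-TZVP.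

How often such an estimate holds was counted on some computed cases of the class; for further cases it may hold less often.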